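The 3-pyridyl member, then the 4-pyridyl member: `CO[B:7](OC)[C@@H:6]1[CH:1]=[CH:9][CH:8]=[C:2]1c1cccnc1>>CO[B:7](OC)[C@H:1]1[CH:6]=[C:2](c2cccnc2)[CH:8]=[CH:9]1` and `CO[B:7](OC)[C@H:6]1[CH:1]=[CH:9][CH:8]=[C:2]1c1ccncc1>>CO[B:7](OC)[C@@H:1]1[CH:6]=[C:2](c2ccncc2)[CH:8]=[CH:9]1`.

Each of the two reactions drawn here, read from left to right, is a [1,5]-sigmatropic shift of a boryl group around a cyclopentadiene ring.

What stays the same in both: the starting molecule is a cyclopentadiene, a five-membered carbon ring with two double bonds, carrying a dimethoxyboryl group and a pyridyl group. Boron, B7, bears two methoxy groups and sits on C6, the one saturated ring carbon, which also bears a hydrogen. Going round the ring from C6: C1, C9, C8, C2, and back to C6, with C1-C9 and C8-C2 drawn as the double bonds. In both reactions B7-C1 forms and B7-C6 breaks, so boron ends up on the neighbouring ring carbon. In the ring, C6-C2 rises to a double bond, C9-C8 rises to a double bond, C1-C9 drops to a single bond and C8-C2 drops to a single bond.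

The one group changed from the 3-pyridyl member to the 4-pyridyl member is the pyridyl group, by where its nitrogen stands. The group sits on C2, next to C6, the atom whose bond to boron breaks; C2 has no bond to boron on either side. The nitrogen is further off: in the 3-pyridyl member one carbon separates it from the pyridyl carbon bonded to C2, and in the 4-pyridyl member it stands across the pyridyl ring from that carbon. The products are again cyclopentadienes, isomers of their reactants, with boron on C1, now the saturated carbon, and with C6 lying between C1 and the pyridyl-bearing C2.

The zero of both barriers is the reactant at its lowest located minimum; which barrier is the lower is said only for gaps over 1.0 kcal/mol; the energies in both media rest on the geometries optimised in the gas phase; the kind of energy and the level stay the same throughout: electronic energy, at B3LYP-D3(BJ)/def2-SVP.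

For the 3-pyridyl member the barrier in the gas phase is 17.2 kcal/mol, for the 4-pyridyl member it is 14.8 kcal/mol; between the two lies a gap of 2.4 kcal/mol, the 4-pyridyl member being the lower.

The 3-pyridyl member's barrier stands at 16.2 kcal/mol and the 4-pyridyl member's at 14.8 kcal/mol in a conductor-like polarizable continuum model of toluene; the 4-pyridyl member's is the lower by 1.4 kcal/mol.

From the gas phase to the conductor-like model of toluene the 3-pyridyl member's barrier moves by -1.0 kcal/mol and the 4-pyridyl member's by 0.0 kcal/mol; the gap, the 4-pyridyl member's barrier less the 3-pyridyl member's, goes from -2.4 kcal/mol to -1.4 kcal/mol: a move of 1.0 kcal/mol.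

For the 71 pairs counted in this class, which 53 reactions make up, by size, the median move is 0.1 kcal/mol for a barrier and 0.1 kcal/mol for a gap, and eight gaps of ten move by 0.4 kcal/mol or less; among the 45 pairs with a called gap in the gas phase the order is the same in the conductor-like model of toluene for 42, the other way round for none and too close to call for 3; this pair is one of those counted.

Should a further pair of this class come up, the gap in the gas phase stands for the gap in the conductor-like model of toluene, give or take 0.4 kcal/mol in eight cases of ten; the barriers themselves move no further in this class: 0.1 kcal/mol in the median against 0.1 kcal/mol; what is counted is what the change of medium does to a pair's gap, not the error of the continuum model.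

This pair's gap moves by 1.0 kcal/mol, beyond the allowance of 0.4 kcal/mol; and the order stands: the lower barrier is the 4-pyridyl member's in the gas phase and in the conductor-like model of toluene.

How often such an estimate holds was counted on some computed cases of the class; for further cases it may hold less often.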